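`C=C[C:5]#[N+:6][O-:8].CO[C:2]#[CH:1]>>C=C[c:5]1[n:6][o:8][cH:1][c:2]1OC`

`C=C[C:5]#[N+:6][O-:8].CC(C)(C)[C:2]#[CH:1]>>C=C[c:5]1[n:6][o:8][cH:1][c:2]1C(C)(C)C`

The two reactions drawn here belong to one class: read from left to right, each is a 1,3-dipolar cycloaddition of a nitrile oxide to an alkyne.

One change separates the two drawings: the group on C2 is a methoxy group in the methoxy member and a tert-butyl group in the tert-butyl member. The nitrile oxide is the same molecule in both. It is a three-atom chain, with C5 triple-bonded to N6 and N6 singly bonded to O8. The formal positive charge is on N6, the formal negative charge is on O8, and a vinyl group is on C5. The partner in each member is a terminal alkyne with the triple bond C2-C1 and a hydrogen on C1. In the methoxy member the group's oxygen is bonded to C2; in the tert-butyl member the group's central carbon is. In both members two bonds form, C5-C2 and O8-C1, and no bond breaks as drawn. The changed group sits directly on C2, an atom that gains a bond. C5-N6 and C2-C1 are triple bonds in the reactants and ring bonds in the products. Each product is an isoxazole, a five-membered ring running C5, N6, O8, C1, C2 and back to C5. The vinyl group remains on C5, the hydrogen on C1, and the methoxy or tert-butyl group on C2.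

Both members' barriers are counted from the separated molecules; two barriers that lie 1.0 kcal/mol or less apart count as too close to call; the kind of energy and the level stay the same throughout: electronic energy, at B3LYP-D3(BJ)/def2-SVP; one set of geometries, from the gas phase, serves both media.

In the gas phase one finds a barrier of 11.3 kcal/mol for the methoxy member and of 15.1 kcal/mol for the tert-butyl member, a gap of 3.8 kcal/mol with the methoxy member as the lower.

The methoxy member's barrier stands at 12.8 kcal/mol and the tert-butyl member's at 16.3 kcal/mol in a conductor-like polarizable continuum model of toluene: the two lie 3.5 kcal/mol apart, and the methoxy member has the lower barrier.

From the gas phase to the conductor-like model of toluene the methoxy member's barrier moves by +1.5 kcal/mol and the tert-butyl member's by +1.2 kcal/mol; the tert-butyl member's barrier less the methoxy member's makes a gap of +3.8 kcal/mol before the change and of +3.5 kcal/mol after, a move of 0.3 kcal/mol.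

For the 182 pairs counted in this class, which 139 reactions make up, the same change of medium moves a barrier by 1.1 kcal/mol in the median and a pair's gap by 0.2 kcal/mol, sizes without sign; eight of ten gaps move by 0.5 kcal/mol or less; among the 99 pairs with a called gap in the gas phase the order is the same in the conductor-like model of toluene for 92, the other way round for none and too close to call for 7; this pair is one of those counted.

With a further pair of the class in view, the gap in the gas phase carries over to the conductor-like model of toluene as it is, within 0.5 kcal/mol in eight cases of ten; a single barrier is another matter: its median move, 1.1 kcal/mol, is at least twice the gap's, 0.2 kcal/mol; none of these numbers says how accurate the continuum model is.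

For this pair the gap's move is 0.3 kcal/mol: within the 0.5 kcal/mol that covers eight cases of ten; the order of the two holds, with the methoxy member the lower in the gas phase as in the conductor-like model of toluene.

How often such an estimate holds was counted on some computed cases of the class; for further cases it may hold less often.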